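`c1ccc([C:7](COC/[CH:4]=[CH:5]/[CH:2]=[CH2:6])=[CH2:1])nc1`

The bonds I have to make are C6-C1 and C4-C7, in `c1ccc([C:7](COC/[CH:4]=[CH:5]/[CH:2]=[CH2:6])=[CH2:1])nc1>>c1ccc([C@@:7]23COC[C@H:4]2[CH:5]=[CH:2][CH2:6][CH2:1]3)nc1`. No bond breaks as drawn. C2-C5 rises to a double bond, and C6-C2, C5-C4 and C1-C7 each drop to a single bond. I read the chain next. From C7 a methylene, an oxygen and a second methylene lead to C4, and C7 also carries a pyridine ring. In the product, C4 and C7 are shared by a five-membered ring that holds the oxygen and a six-membered ring of carbon. The step drawn here, read from left to right, is an intramolecular Diels-Alder reaction.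

Now I fix the geometry. The saddle point and the minima on both sides were optimised at B3LYP-D3(BJ)/def2-SVP. The saddle point is trans. Every other level I use is a single point on those geometries. I have three questions. How high is the barrier? What is the reaction energy? How far do these numbers differ from level to level?

Energies are given in electronic energy at B3LYP-D3(BJ)/def2-SVP in the gas phase, unless something else is named, and a barrier is counted from the reactant at its lowest located minimum. I start with the level of the geometry. The calculation gives a barrier in electronic energy above the reactant at its lowest located minimum at B3LYP-D3(BJ)/def2-SVP in the gas phase that comes to 19.3 kcal/mol. For the whole step I write down a -25.8 kcal/mol reaction energy in electronic energy between the separate, relaxed molecules of the two sides at B3LYP-D3(BJ)/def2-SVP in the gas phase.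

I hold the basis set and change the functional. What does B3LYP/def2-SVP give? I get a barrier in electronic energy above the reactant at its lowest located minimum at B3LYP/def2-SVP//B3LYP-D3(BJ)/def2-SVP in the gas phase that comes to 28.8 kcal/mol. Set against B3LYP-D3(BJ)/def2-SVP, B3LYP/def2-SVP//B3LYP-D3(BJ)/def2-SVP raises the barrier, counted from the reactant at its lowest located minimum, by 9.5 kcal/mol, both in electronic energy in the gas phase. Beside it I note a -18.2 kcal/mol reaction energy in electronic energy between the separate, relaxed molecules of the two sides at B3LYP/def2-SVP//B3LYP-D3(BJ)/def2-SVP in the gas phase.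

I stay on that basis set and take one more functional. What does ωB97X-D/def2-SVP give? Here I read a barrier in electronic energy above the reactant at its lowest located minimum at ωB97X-D/def2-SVP//B3LYP-D3(BJ)/def2-SVP in the gas phase that comes to 23.3 kcal/mol. Set against B3LYP-D3(BJ)/def2-SVP, ωB97X-D/def2-SVP//B3LYP-D3(BJ)/def2-SVP raises the barrier, counted from the reactant at its lowest located minimum, by 3.9 kcal/mol, both in electronic energy in the gas phase. For the two ends of the step I note a -35.1 kcal/mol reaction energy in electronic energy between the separate, relaxed molecules of the two sides at ωB97X-D/def2-SVP//B3LYP-D3(BJ)/def2-SVP in the gas phase.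

Now the basis set changes, and I go back to the functional of the geometry. What does B3LYP-D3(BJ)/def2-TZVP give? I find a barrier in electronic energy above the reactant at its lowest located minimum at B3LYP-D3(BJ)/def2-TZVP//B3LYP-D3(BJ)/def2-SVP in the gas phase that comes to 21.9 kcal/mol. Set against B3LYP-D3(BJ)/def2-SVP, B3LYP-D3(BJ)/def2-TZVP//B3LYP-D3(BJ)/def2-SVP raises the barrier, counted from the reactant at its lowest located minimum, by 2.6 kcal/mol, both in electronic energy in the gas phase. The step itself comes out with a -20.6 kcal/mol reaction energy in electronic energy between the separate, relaxed molecules of the two sides at B3LYP-D3(BJ)/def2-TZVP//B3LYP-D3(BJ)/def2-SVP in the gas phase.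

One level remains, a new functional on that same basis set. What does M06-2X/def2-TZVP give? I arrive at a barrier in electronic energy above the reactant at its lowest located minimum at M06-2X/def2-TZVP//B3LYP-D3(BJ)/def2-SVP in the gas phase that comes to 24.0 kcal/mol. Set against B3LYP-D3(BJ)/def2-SVP, M06-2X/def2-TZVP//B3LYP-D3(BJ)/def2-SVP raises the barrier, counted from the reactant at its lowest located minimum, by 4.6 kcal/mol, both in electronic energy in the gas phase. I close the step with a -27.2 kcal/mol reaction energy in electronic energy between the separate, relaxed molecules of the two sides at M06-2X/def2-TZVP//B3LYP-D3(BJ)/def2-SVP in the gas phase.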